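`Clc1cc(Br)c2c(c1)[C:1](=[O:8])C[C@H](CCCN1CCCCC1)O2.[MnH:7]<-1<-2(<-[P:5](CC[NH:3]2CC[P:6]1(C(C)C)C(C)C)(C(C)C)C(C)C)(<-[C-]#[O+])<-[C-]#[O+]`

The groups next to Mn7 are the phosphorus atoms P5 and P6, the amine nitrogen N3, the hydride H7 and the carbon atoms of the carbonyl ligands, all drawn in this step: `Clc1cc(Br)c2c(c1)[C:1](=[O:8])C[C@H](CCCN1CCCCC1)O2.[MnH:7]<-1<-2(<-[P:5](CC[NH:3]2CC[P:6]1(C(C)C)C(C)C)(C(C)C)C(C)C)(<-[C-]#[O+])<-[C-]#[O+]>>[Mn+:7]<-1<-2(<-[P:6](C(C)C)(CC[NH:3]1CC[P:5]2(C(C)C)C(C)C)C(C)C)(<-[C-]#[O+])<-[C-]#[O+].Clc1cc(Br)c2c(c1)[C@H:1]([O-:8])C[C@H](CCCN1CCCCC1)O2`. What happens here is the shift of a hydride from a pincer complex of manganese to a carbonyl group, as far as the ion pair. Ethylene links join N3 to P5 and to P6, and each link closes a five-membered ring through Mn7. The partner is a ketone whose carbon C1 lies in a six-membered ring that also contains an ether oxygen. That ring is fused to a benzene ring bearing chlorine and bromine, and it carries a propyl chain ending in a piperidine. The origin of both energies and geometries is a neural network potential, OrbMol v2. In the starting complex Mn7 bears two carbon monoxide ligands and an amine pincer with two diisopropylphosphino arms. By the drawing, C1-H7 forms while Mn7-H7 breaks. The end drawing gives Mn7 a positive charge and O8 a negative charge, and C1 now holds the former H7, O8, a ring methylene carbon and an aromatic carbon, with its configuration drawn.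

The drawing leaves several matters open. Do the partners meet before the hydride moves? The two drawn molecules lie together as one complex at the start. What spin does the complex carry? The complex was computed as a singlet at all three points. What becomes of the amine hydrogen H3? H3 stays on N3, and at the end it holds O8 in an ion pair, and its own move was not followed. Does H7 lose all contact with the metal after the step? At the end H7 still bridges to Mn7, though no bond is drawn.

The account of the shape begins at the middle point of the path. No bond lengths are given for the start and the end, as too few were checked. The moving hydride comes first: at the transition state C1-H7 is 1.62 Å, and Mn7-H7 is 1.73 Å at the saddle. At the transition state the angle Mn7-H7-C1 comes to 147°. The carbonyl group and its amine neighbour come next. O8-C1 reads 1.25 Å at the saddle point, and at the saddle point O8···H3 stands at 2.03 Å. At the saddle point N3-H3 comes to 1.03 Å. Within the pincer, Mn7-N3 reads 2.13 Å at the transition state. Mn7-P5 is 2.27 Å in the transition structure, and Mn7-P6 is 2.32 Å at the transition state.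

OrbMol v2 imitates ωB97M-V/def2-TZVPD; a small network trained at that level on similar steps corrected its electronic energies. The electronic energies contain no zero-point energy, while a hydrogen moves in this step. Barriers are counted from the starting minimum, as gas-phase electronic energy. This step carries a barrier that comes to 14.2 kcal/mol. The barrier counts from a single arrangement and conformer of the partners, and a lower one may exist. The second minimum sits 9.9 kcal/mol above the first. From the ion pair, the hydride meets a return barrier of 4.3 kcal/mol. Only this one step of the cycle was calculated.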